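At the reactant end of the path no bond has started to change, and the drawing holds two separate molecules and the product they give: `C/[N:2]=[N+:8](\C)[N-:3]c1ccc(Br)cc1.Br[C:6]#[CH:7]>>C[N:2]1[N:8](C)[N:3](c2ccc(Br)cc2)[CH:7]=[C:6]1Br`.

The step drawn here, read from left to right, is a 1,3-dipolar cycloaddition of an azimine to an alkyne.

Take the partner with the nitrogens, `C/[N:2]=[N+:8](\C)[N-:3]c1ccc(Br)cc1`, as a bottle label of sorts. It is an open chain of three nitrogens, N2, N8 and N3. N2 is an end of the chain: it carries a methyl group and is double-bonded to N8. N8 is the middle nitrogen: it carries the second methyl group and the formal positive charge. N3 is the other end: it carries the formal negative charge and a phenyl ring, and that ring has a bromine para to the nitrogen. The other partner, `Br[C:6]#[CH:7]`, is bromoacetylene. C6 carries the bromine, C7 carries the hydrogen, and a triple bond joins the two carbons.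

Now read across to the product, `C[N:2]1[N:8](C)[N:3](c2ccc(Br)cc2)[CH:7]=[C:6]1Br`. Each end of the nitrogen chain has picked up one alkyne carbon. N2-C6 forms, so the nitrogen with the methyl group is joined to the carbon with the bromine. N3-C7 forms, so the nitrogen with the aryl group is joined to the carbon with the hydrogen. Those are the two new bonds, both between nitrogen and carbon, and no atom leaves. N2-N8 drops to a single bond. C6-C7 drops to a double bond. The formal charges of the chain are gone from the drawing of the product, and the three nitrogens stay linked in a row.

Going round the product, the ring runs N2, N8, N3, C7, C6 and back to N2. Every ring atom keeps the group it came in with: methyl on N2, methyl on N8, the bromophenyl group on N3, hydrogen on C7 and bromine on C6. Both carbon-bromine bonds of the starting materials are still there at the end, one on the aryl ring and one on the new double bond. At the saddle point between these two ends, the reacting atoms form a ring of five atoms.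

Counted from the complex of the two partners, the energies are electronic, at B3LYP-D3(BJ)/def2-SVP in the gas phase; how far a bond has come is measured by the share made of its change in Wiberg bond order from end to end of the path.

This step's barrier is 17.6 kcal/mol and its reaction energy -47.3 kcal/mol.

The saddle point has N2-C6 at 2.11 Å (bond order 0.35) and N3-C7 at 2.22 Å (bond order 0.29).

The 158 steps of its class, computed alike, have a median of 30% for how far the two forming bonds have come at the saddle point, and eight of ten lie between 28% and 32%; here it is 30% on the mean: this step lies inside that span.

Of these steps the half with a reaction energy of -51.5 kcal/mol or under has its saddle points at a median of 29%, the other half at 30%: within a point of each other: in this class the two halves do not part; this step is of the less downhill half.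

Beside two other classes computed alike, from the most downhill on, each with its median reaction energy and the median of how far the bonds have come at its saddle points: this step's own class, 158 steps: -51.5 kcal/mol, 30%; 299 steps of the kind a 1,3-dipolar cycloaddition of a sulfine (a thiocarbonyl oxide) to an alkene: -30.6 kcal/mol, 37%; 210 steps of the kind a Diels-Alder reaction of an azine with an alkene: -7.0 kcal/mol, 42%.

In this step's class the bonds have come within 2 points of the class's median in eight of ten or more of the steps: so much to allow for on a next step of the class. At the more reliable ωB97M-V/def2-TZVP the median reaction energy for the 1,3-dipolar cycloaddition of a sulfine to an alkene would be about -27 kcal/mol in place of -30.6 kcal/mol. At ωB97M-V/def2-TZVP the median reaction energy for the Diels-Alder reaction of an azine with an alkene would be about -13 kcal/mol in place of -7.0 kcal/mol.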